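Start with what you can read off the drawing, the groups on and next to the reacting atoms, in this reaction: `CC1(C[CH3:7])N=N1.O=[C:6]=[NH:1]>>CC1(C[CH2:7][C:6](=O)[NH2:1])N=N1`. A carbon-carbon bond forms, a hydrogen-nitrogen bond forms, a carbon-hydrogen bond breaks and a carbon-nitrogen double bond becomes a single bond: this pattern the step shares with the other members of its class, steps that start from two molecules, all from a public data set, all recomputed alike. For the class it counts which bonds change and which of them share an atom, nothing else in the molecules; no member has more than 10 non-hydrogen atoms.

What are you looking at on the left? One molecule has a three-membered ring of one carbon and two nitrogens, with a nitrogen-nitrogen double bond. That ring carbon bears a methyl group and an ethyl group. C7 is the terminal carbon of the ethyl group, one methylene away from the ring carbon. It carries three hydrogens, and H7 is one of them. The other molecule is isocyanic acid. Its central carbon, C6, has a double bond to oxygen and a double bond to N1, and N1 carries one hydrogen. Which bonds change? C7-C6 forms, C7-H7 breaks, N1-H7 forms, and C6-N1 drops to a single bond. At the saddle point the reacting atoms C7, H7, N1 and C6 form a ring of four atoms. And what is new in the product? C6 is now the carbonyl carbon of an amide group, bonded to C7, which has become a methylene carbon, and N1 bears two hydrogens.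

Electronic energies in the gas phase, barriers from the separated molecules; both levels on geometries from B3LYP-D3(BJ)/def2-SVP. The barrier of this step: 65.3 kcal/mol at B3LYP-D3(BJ)/def2-SVP; 68.6 kcal/mol at ωB97M-V/def2-TZVP; the move, +3.3 kcal/mol. Its class, 76 steps computed alike, has a median of +3.7 kcal/mol for that change, with eight of ten from +1.5 kcal/mol to +6.8 kcal/mol: this step lies inside that span. What carries over to a next step computed alike is the barrier at B3LYP-D3(BJ)/def2-SVP plus the class's median, with an allowance of 3.1 kcal/mol, as an estimate of the barrier at ωB97M-V/def2-TZVP: eight of ten or more of the counted steps lay inside. Left as it stands, this step's 65.3 kcal/mol at B3LYP-D3(BJ)/def2-SVP lies 3.3 kcal/mol from its barrier at ωB97M-V/def2-TZVP; the class's median added gives a sum of 69.0 kcal/mol, 0.4 kcal/mol away: within the allowance. This step is one of the 76 steps counted.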